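`C/[CH:4]=[CH:8]\[C:6]#[C:5][NH2:2]`

Notes to self on the ring closure of the enyne amine. The bonds change in a ring of three atoms at the saddle point: C4, C8 and C6. Start from `C/[CH:4]=[CH:8]\[C:6]#[C:5][NH2:2]`. C4 carries the methyl group and is double-bonded to C8. C8 is joined to C6 by a single bond, C6 is triple-bonded to C5, and C5 carries the amino nitrogen N2. The product is `C[CH:4]1[C:6]([C-:5]=[NH2+:2])=[CH:8]1`.

Reading the two drawings side by side: C4-C6 forms, and that closes the ring. C8-C4 drops to a single bond. C8-C6 rises to a double bond. Outside the ring, C5-C6 drops to a single bond, and N2-C5 rises to a double bond. As drawn, the product has a formal negative charge on C5 and a formal positive charge on N2, while the reactant has no formal charges at all. The methyl group on C4 stays where it is throughout.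

The saddle point and the minima on both sides of it were optimised at B3LYP-D3(BJ)/def2-SVP, in the gas phase. Every other level below is a single point on those same structures.

Questions I want answered. How high is the climb to the saddle point? How much does that number move when the dispersion term is taken away? How much does it move at the other level? And where does the product end of the path lie?

Convention for everything that follows: barriers are counted from the minimum at the reactant end of the path; unless something else is named they are given in electronic energy, in the gas phase, at B3LYP-D3(BJ)/def2-SVP.

For the climb, the calculation gives a barrier of 54.3 kcal/mol in electronic energy above the minimum at the reactant end of the path at B3LYP-D3(BJ)/def2-SVP in the gas phase. For the product end it gives a 43.9 kcal/mol reaction energy in electronic energy between the minima at the two ends of the path at B3LYP-D3(BJ)/def2-SVP in the gas phase.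

Now the same functional and basis set with the dispersion term left off. The calculation gives a barrier of 54.6 kcal/mol in electronic energy above the minimum at the reactant end of the path at B3LYP/def2-SVP//B3LYP-D3(BJ)/def2-SVP in the gas phase. Put as a shift, at B3LYP-D3(BJ)/def2-SVP, in electronic energy, the D3(BJ) dispersion term moves the barrier, counted from the minimum at the reactant end of the path, by 0.2 kcal/mol, which counts as about the same. The product end comes with a 44.2 kcal/mol reaction energy in electronic energy between the minima at the two ends of the path at B3LYP/def2-SVP//B3LYP-D3(BJ)/def2-SVP in the gas phase.

Then the third level. Here the calculation gives a barrier of 56.2 kcal/mol in electronic energy above the minimum at the reactant end of the path at ωB97M-V/def2-TZVP//B3LYP-D3(BJ)/def2-SVP in the gas phase. The product end comes with a 42.6 kcal/mol reaction energy in electronic energy between the minima at the two ends of the path at ωB97M-V/def2-TZVP//B3LYP-D3(BJ)/def2-SVP in the gas phase. As for the shift of the barrier, set against B3LYP-D3(BJ)/def2-SVP, ωB97M-V/def2-TZVP//B3LYP-D3(BJ)/def2-SVP raises the barrier, counted from the minimum at the reactant end of the path, by 1.8 kcal/mol, both in electronic energy in the gas phase.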